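`[CH2:7]=[S+:9][O-:6].COC(=O)[C:8]#[C:5]c1ccccc1`

Five reacting atoms form the ring at the transition state: C7, S9 and O6 from one molecule, C8 and C5 from the other. The reaction as drawn is `[CH2:7]=[S+:9][O-:6].COC(=O)[C:8]#[C:5]c1ccccc1>>COC(=O)[C:8]1=[C:5](c2ccccc2)[O:6][S:9][CH2:7]1`. As drawn, from left to right, this step is a 1,3-dipolar cycloaddition of a sulfine (a thiocarbonyl oxide) to an alkyne. Two bonds form, C7-C8 and O6-C5. The ester group stands on C8 and the phenyl group on C5, so the methylene carbon C7 ends up bonded to the ester-bearing carbon and O6 to the phenyl-bearing one.

How high is the climb to this saddle point? A sceptic asks something else straight away: is that one number at all, or does it depend on what is counted? What kind of energy is meant, and which level of theory stands behind it? Those answers have to be known before any figure means anything. Energies are given in electronic energy at ωB97M-V/def2-TZVP//B3LYP-D3(BJ)/def2-SVP in the gas phase, unless something else is named, and a barrier is counted from the separated molecules. On that convention, the calculation arrives at a barrier of 19.3 kcal/mol in electronic energy above the separated molecules at ωB97M-V/def2-TZVP//B3LYP-D3(BJ)/def2-SVP in the gas phase.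

Now the same saddle point in other kinds of energy. What happens once the vibrations enter through their zero-point energy? The step then has a barrier of 20.5 kcal/mol in electronic energy with zero-point energy above the separated molecules at ωB97M-V/def2-TZVP//B3LYP-D3(BJ)/def2-SVP in the gas phase. And as an enthalpy? The answer is a barrier of 20.0 kcal/mol in enthalpy above the separated molecules at ωB97M-V/def2-TZVP//B3LYP-D3(BJ)/def2-SVP in the gas phase. The free energy of activation is the Gibbs free energy of the saddle point minus that of the separated molecules, each at a stated temperature and standard state. For this step, the computed figure is a barrier of 32.9 kcal/mol in free energy (harmonic, 1 atm) above the separated molecules at ωB97M-V/def2-TZVP//B3LYP-D3(BJ)/def2-SVP in the gas phase. Does the handling of the low modes matter? With that treatment the step has a barrier of 33.5 kcal/mol in free energy (low modes after Grimme, 1 atm) above the separated molecules at ωB97M-V/def2-TZVP//B3LYP-D3(BJ)/def2-SVP in the gas phase. And the standard state? A change of it gives a barrier of 31.0 kcal/mol in free energy (harmonic, 1 M) above the separated molecules at ωB97M-V/def2-TZVP//B3LYP-D3(BJ)/def2-SVP in the gas phase, and with the low modes treated as before, a barrier of 31.6 kcal/mol in free energy (low modes after Grimme, 1 M) above the separated molecules at ωB97M-V/def2-TZVP//B3LYP-D3(BJ)/def2-SVP in the gas phase.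

One question remains open: does the electronic barrier stay put when the structures are kept and only the level changes? With the saddle point and the minima on both sides kept as optimised at B3LYP-D3(BJ)/def2-SVP, the barrier in electronic energy above the separated molecules in the gas phase comes to 8.2 kcal/mol at B3LYP-D3(BJ)/def2-SVP, 8.4 kcal/mol at B3LYP-D3(BJ)/6-31G(d), 16.2 kcal/mol at B3LYP-D3(BJ)/def2-TZVP, 13.8 kcal/mol at ωB97X-D/def2-SVP and 19.3 kcal/mol at ωB97M-V/def2-TZVP. Three comparisons with the level of the geometries can be made directly. Set against B3LYP-D3(BJ)/def2-SVP, B3LYP-D3(BJ)/6-31G(d)//B3LYP-D3(BJ)/def2-SVP moves the barrier, counted from the separated molecules, by 0.2 kcal/mol, which counts as about the same, both in electronic energy in the gas phase. Next, set against B3LYP-D3(BJ)/def2-SVP, B3LYP-D3(BJ)/def2-TZVP//B3LYP-D3(BJ)/def2-SVP raises the barrier, counted from the separated molecules, by 8.0 kcal/mol, both in electronic energy in the gas phase. Finally, set against B3LYP-D3(BJ)/def2-SVP, ωB97X-D/def2-SVP//B3LYP-D3(BJ)/def2-SVP raises the barrier, counted from the separated molecules, by 5.7 kcal/mol, both in electronic energy in the gas phase.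

Where does the step lead? The step has a -51.7 kcal/mol reaction energy in electronic energy between the minima at the two ends of the path at ωB97M-V/def2-TZVP//B3LYP-D3(BJ)/def2-SVP in the gas phase. It also has a -60.9 kcal/mol reaction energy in electronic energy between the minima at the two ends of the path at B3LYP-D3(BJ)/def2-SVP in the gas phase.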